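Question: in `O=[C:7]1[CH:5]=[CH:3][C@@:9]1(F)C(F)(F)F>>O=[C:7]=[CH:5]/[CH:3]=[C:9](/F)C(F)(F)F`, which bonds change between which atoms, and how high is the barrier of the step?

C9 carries a fluorine atom and a trifluoromethyl group, and its two ring neighbours are C3 and the carbonyl carbon C7. As drawn, from left to right, this step is an electrocyclic ring opening of a cyclobutenone to a vinylketene.

The reactant has a four-membered ring of the carbon atoms C7, C5, C3 and C9. C7 holds the oxygen atom by a double bond and is joined to C5 on one side and to C9 on the other. C5 and C3 each bear one hydrogen atom and share the double bond of the ring. C9 bears no hydrogen atom; it has four different neighbours, namely C3, C7, the fluorine atom and the trifluoromethyl group, and it is drawn as a stereocentre.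

Each of the four ring bonds changes in this step. C7-C9 breaks, and it is the one bond that breaks; no new bond joins two atoms that were apart in the reactant. The four carbon atoms of the ring therefore become an open chain, with C7 and C9 at its two ends. C7-C5 rises to a double bond, so C7 now bears two double bonds, one to oxygen and one to C5, and this end of the chain is the ketene unit. C5-C3 drops to a single bond, and C5 and C3 each still bear their hydrogen atom. C3-C9 rises to a double bond, which makes C9 an alkene carbon at the far end of the chain, bearing the fluorine atom and the trifluoromethyl group.

In this class one molecule passes through the saddle point; level, geometries and harmonic frequencies: B3LYP-D3(BJ)/def2-SVP, gas phase; both barriers count from the reactant at its lowest located minimum. Vibrations keep half a quantum each even at absolute zero: the zero-point energy; its change on the way to the saddle point goes into the barrier. This reaction's barrier: 22.6 kcal/mol in electronic energy, 21.1 kcal/mol with zero-point energy; the correction is -1.5 kcal/mol. Four in five of 606 counted reactions of the class show a correction from -1.9 kcal/mol to -1.5 kcal/mol, median -1.7 kcal/mol. What to try on a further reaction of the class: take off 1.7 kcal/mol, allow a margin of 0.2 kcal/mol; at least four cases in five stayed inside that. Here: 22.6 kcal/mol less 1.7 kcal/mol leaves 20.9 kcal/mol, against 21.1 kcal/mol computed: 0.2 kcal/mol apart, inside the margin.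

How often such an estimate holds was counted on some computed cases of the class; for further cases it may hold less often.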